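A: The drawing: `C1c2s[c:2]([NH:6][C:4]([CH2:7][C@@H]3C(N/C(=N/[H])S3)=O)=[O:1])[c:3](c2CCS1)C([O:8]CC)=O`. Begin at the imine on the five-membered ring, which also holds a sulfur, a nitrogen and a ring carbonyl. The ring carbon between that carbonyl and the sulfur carries methylene C7, and C7 leads to C4, the carbonyl carbon bearing O1. From C4 the chain reaches amide nitrogen N6, which bears H6 and thiophene carbon C2. Next door on the thiophene, C3 carries the ethyl ester, with O8 as the oxygen bonded to the ethyl group, and the thiophene is fused to a six-membered ring holding its own sulfur.

B: The moving part is C4-N6. What happens here is a rotation about the carbon-nitrogen bond of an N-aryl amide. Every bond stays in place along the path. A neural network potential named OrbMol v2 provided the coordinates and energies.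

A: The forecaster read the outset as the less favoured cis-type amide, with H6 eclipsing O1 and the ring pointing at the methylene chain, and the finish as the normal secondary amide. The forecaster judged the finish lower, since that form relieved the crowding between ring and chain and allowed a contact between O1 and the ring sulfur in a flat conjugated arrangement. H6 was taken to keep its six-membered hydrogen bond to the ester carbonyl in both forms, and the forecaster let that bond cancel from the difference. The forecaster traced the barrier to breaking the overlap between the nitrogen lone pair and the carbonyl, and reasoned that the thiophene shared this lone pair and the ester pulled on it further, which made rotation easier than in simple amides. Counting from the higher-lying outset, the forecaster made the climb smaller again. At the top the forecaster pictured the amide resonance lost and C4-N6 stretched almost to a single bond.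

B: What sits beside O1 along the way?

A: The side of O1 is held by H6 at the outset and by C2 at the finish.

B: And the energies of the two minima?

A: The measure is gas-phase electronic energy, from the first minimum, unless noted. The second minimum sits 3.7 kcal/mol below the first in electronic energy, and in free energy at 298 K the end lies at -4.0 kcal/mol against the start. On end minus start in electronic energy the forecaster said -4.0 kcal/mol, which is 0.3 kcal/mol too low.

B: How tall is the climb?

A: The path makes a climb of 14.5 kcal/mol in electronic energy to the saddle point, alongside a barrier of 13.5 kcal/mol in free energy at 298 K, low modes after Grimme. The path started from a single initial conformer. The guess for the barrier in electronic energy, 12.0 kcal/mol, proved 2.5 kcal/mol too low. A barrier of 18.2 kcal/mol in electronic energy for the way back completes the profile.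

B: What happens at the axis?

A: At the top C4-N6 reads 1.44 Å; it is 1.37 Å at the outset and 1.36 Å at the finish. For the axis at the transition state the forecast stood at 1.43 Å, 0.01 Å too short. The total of the bond angles around N6 goes from 358° at the outset to about 345° at the top and to 360° at the finish.

B: And the torsions?

A: The torsion angle O1-C4-N6-H6 runs from about 5° through 69° at the top to about 180°. At the outset the dihedral angle O1-C4-N6-C2 is about 170°, at the top -64°, at the finish about 0°. At the top both groups on N6 lean toward O1, one on each face of the carbonyl plane. Only one of the two paths over the top was followed.

B: Does the thiophene stay still?

A: C2-N6 turns as well on the way. At the outset the departure from flat about C2-N6 is about 65°, at the top about 30°, at the finish about 0°. The contact H6···O8 goes from 3.0 Å through 1.9 Å at the top to 1.9 Å. The guess that H6 keeps a hydrogen bond to the ester carbonyl in both forms did not hold on this path, where the close contact is to the ethoxy oxygen and is missing at the outset.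

B: And the carbonyl?

A: C4-O1 comes to 1.20 Å at the top, against 1.21 Å at the outset and 1.22 Å at the finish. C4-C7 goes from 1.51 Å through 1.50 Å at the top to 1.51 Å.

B: What stands behind these values?

A: The potential imitates ωB97M-V with def2-TZVPD.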